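Two new bonds have to be made in `COC(=O)[C:3]#[N+:1][S-:6].COC(=O)[C:2](SC)=[CH2:7]>>COC(=O)[C:3]1=[N:1][S:6][CH2:7][C@:2]1(SC)C(=O)OC`: C3-C2 forms, and S6-C7 forms. Nothing has to be broken outright. C2-C7 drops to a single bond, and C3-N1, drawn as a triple bond on the left, is drawn as a double bond on the right. As drawn, from left to right, this step is a 1,3-dipolar cycloaddition of a nitrile sulfide to an alkene.

Take the two partners in turn. The nitrile sulfide `COC(=O)[C:3]#[N+:1][S-:6]` is a three-atom chain with an ester group on C3: C3 is joined to N1 and N1 is joined to S6, with a formal plus charge on N1 and a formal minus charge on S6. The alkene `COC(=O)[C:2](SC)=[CH2:7]` has two different ends: C2 carries a methylthio group and a second ester group, while C7 is a plain methylene end.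

Join C3 to C2 and S6 to C7, and the ends of the chain are tied to the two ends of the alkene. The drawn product `COC(=O)[C:3]1=[N:1][S:6][CH2:7][C@:2]1(SC)C(=O)OC` has a five-membered ring and no formal charges. In it, the nitrogen-sulfur bond stays in place, C7 is bonded to S6 and C2, and C2 carries four groups: the methylthio group, its ester group, C3 and C7.

Anyone planning this step wants three things from the path. How high is the climb from the complex of the two partners? Where on the path does the transition state lie? And do the two new bonds change together or one after the other?

What follows is electronic energy at B3LYP-D3(BJ)/def2-SVP in the gas phase wherever nothing else is named, with each barrier counted from the complex of the two partners. By bond order is meant the Wiberg bond order in the IAO basis, by charge the IAO charge.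

Start with the two gaps that have to close, C3 to C2 and S6 to C7. 23% into the stretch of the path in which the bonds change, the electronic energy at B3LYP-D3(BJ)/def2-SVP in the gas phase stands at 12.0 kcal/mol above the complex of the two partners; C3-C2 is 2.52 Å long (bond order 0.10), S6-C7 is 2.66 Å long (0.19).

Next comes the top of the climb. The transition state lies at 42% of the stretch of the path in which the bonds change, and judged by how far the bond changes have come, the transition state is early. The calculation finds a 14.9 kcal/mol barrier in electronic energy above the complex of the two partners at B3LYP-D3(BJ)/def2-SVP in the gas phase for that saddle point. Beside it stands a 15.7 kcal/mol barrier in electronic energy above the complex of the two partners at ωB97M-V/def2-TZVP//B3LYP-D3(BJ)/def2-SVP in the gas phase.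

That leaves the question about the two new bonds. Each has its own midpoint on the path, and the two marks belong side by side. C3-C2 is half changed at 59% of the stretch of the path in which the bonds change, and S6-C7 is half changed at 49% of that stretch. Along the path the bonds change in one stage.

One more stop is worth making, at the same two contacts further along the path. 77% into the stretch of the path in which the bonds change, the electronic energy at B3LYP-D3(BJ)/def2-SVP in the gas phase stands at 1.4 kcal/mol below the complex of the two partners; C3-C2 is 1.84 Å long (bond order 0.72), S6-C7 is 2.20 Å long (0.81). The point at 77% of that stretch is not the path's end: its energy stands 31.0 kcal/mol above the minimum at the product end of the path. The calculation gives a reaction energy of -32.4 kcal/mol in electronic energy between the minima at the two ends of the path at B3LYP-D3(BJ)/def2-SVP in the gas phase. With the geometries unchanged, a better level, ωB97M-V/def2-TZVP, gives this step a reaction energy of -44.2 kcal/mol.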